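You asked what this step does, and the answer starts with the groups next to the metal. Here is the step: `CC1=C(C[C:1](c2sccc2C)=[O:2])C(=O)c2ccccc2C1=O.[RuH2:3]<-1<-2(<-[P](C(C)C)(CC[NH:5]1CC[P]2(C(C)C)C(C)C)C(C)C)<-[C-]#[O+]>>CC1=C(C[C@H:1](c2sccc2C)[O-:2])C(=O)c2ccccc2C1=O.[RuH+:3]<-1<-2(<-[C-]#[O+])<-[P](CC[NH:5]1CC[P]2(C(C)C)C(C)C)(C(C)C)C(C)C`

At the start Ru3 holds carbon monoxide and an amine pincer with two diisopropylphosphino arms. Ru3 also carries H3 and another hydrogen, and N5 in the pincer carries H5. The other molecule is a ketone, with O2 doubly bonded to C1. C1 also bears a methylthiophene ring and a methylene group that leads to a methylated naphthoquinone.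

A neural network potential named OrbMol v2 supplied both energies and geometries. Now keep your eye on H3 and C1. The drawing shows a hydride transfer from ruthenium to a carbonyl carbon, which gives an ion pair. In the drawing C1-H3 forms while Ru3-H3 breaks.

The drawing leaves some questions open. Do the partners sit apart before the transfer? Does H5 leave N5? Does H3 part fully from Ru3?

Take the reactant form first. The two molecules lie together as a single complex at the start. No bond lengths are given for the start and the end, as too few were checked.

Now go to the saddle itself and read the atoms around the moving hydrogen. C1-H3 is 1.63 Å in the transition state, and Ru3-H3 stands at 1.78 Å at the transition state. At the transition state the angle Ru3-H3-C1 comes to 142°. O2-C1 measures 1.25 Å at the saddle point, and Ru3-N5 reads 2.19 Å in the transition structure. Then look at the amine hydrogen and the ketone oxygen. At the transition state N5-H5 reads 1.03 Å, and at the saddle point O2···H5 is 1.77 Å. At the saddle point the angle N5-H5-O2 comes to 160°.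

The product form answers the last two questions. H5 stays on N5, and at the end it holds O2 in an ion pair, and its own move was not followed. Though it is not drawn, at the end H3 is still held by Ru3 as well.

Energies come last. OrbMol v2 approximates ωB97M-V/def2-TZVPD; a small network trained at that level on like steps corrected its electronic energies. Zero-point energy is missing from the electronic energies, and a hydrogen moves in this step. Gas-phase electronic energy is meant, counted from the first minimum. The path crosses a saddle point 9.2 kcal/mol above the start. The start is one located arrangement of the partners, in one conformer, which need not be the lowest. The step ends 1.7 kcal/mol above its start, and the same saddle gives 7.5 kcal/mol for the reverse step.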